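Reading `C[C:1](=O)[O:3]/[CH:6]=[CH:7]\[C:9](c1ccco1)=[O:4]>>C[C:1](=O)[O:4]/[C:9](c1ccco1)=[CH:7]\[CH:6]=[O:3]` from the left, the acetyl carbon C1 sits on O3, and O3 sits on C6, a vinylic carbon with one hydrogen. C6 is double-bonded to C7, which also bears one hydrogen and is joined to the carbonyl carbon C9. C9 carries the carbonyl oxygen O4 and a furan ring, attached through the ring carbon next to the ring oxygen. The reactant is an enol ester at O3 and a ketone at O4, with the three carbons C6, C7 and C9 linking these two oxygens. The acetyl group passes from one oxygen to the other: O4-C1 forms and O3-C1 breaks. Along the carbon chain, C6-O3 rises to a double bond and O4-C9 drops to a single bond; C9-C7 rises to a double bond and C7-C6 drops to a single bond. The product is an enol acetate at C9, which now bears O4 and the furan ring, and an aldehyde at C6, which now bears O3 as its carbonyl oxygen.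

For this reaction's class there is a card (the numbers of one class's reactions, counted together), made from 38 reactions that we computed ourselves; as drawn, each is a 1,5-shift of an acyl group between the two oxygens of an enol ester of a 1,3-dicarbonyl compound; all of them start from an enol formate, acetate or other ester formed at the acetyl group of a 1,3-diketone, or an enol acetate formed at the formyl group of a 3-oxoaldehyde; they have 9 to 13 non-hydrogen atoms in all. All energies here are electronic, at ωB97M-V/def2-TZVP//B3LYP-D3(BJ)/def2-SVP in the gas phase, and a barrier is measured from the minimum at the reactant end of the path. On the card the middle eight tenths of the barriers run from 11.6 kcal/mol to 15.7 kcal/mol, around a median of 14.3 kcal/mol. Tried on its own members, each left out in turn, the median of the others misses the calculated barrier by 1.5 kcal/mol on the mean; 71% of these estimates lie within two kcal/mol. This reaction's own estimate, made without it, is 14.3 kcal/mol. 14.9 kcal/mol is the barrier from this reaction's own calculation. Of the card's barriers eight in ten fill a range, and this one lies inside it. By 0.6 kcal/mol the estimate is too low: a miss smaller than the card's mean error, 1.5 kcal/mol. At the saddle point, the card has O4-C1 between 1.67 Å and 1.77 Å in eight of ten reactions and estimates 1.74 Å; calculated: 1.76 Å; the card has O3-C1 between 1.67 Å and 1.78 Å in eight of ten reactions and estimates 1.74 Å; calculated: 1.77 Å.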